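`CC(C)(C)[C@@H:3](C)[C:2](=O)[CH:6]=[N+:5]=[N-:7]>>CC(C)(C)[C@@H:3](C)[CH:6]=[C:2]=O.[N:5]#[N:7]`

`C[C@@H:3](C1OCCO1)[C:2](=O)[CH:6]=[N+:5]=[N-:7]>>C[C@@H:3](C1OCCO1)[CH:6]=[C:2]=O.[N:5]#[N:7]`

The two reactions shown share their class: either one, taken from left to right as drawn, is a Wolff rearrangement.

One group is swapped and nothing else: the tert-butyl member has a tert-butyl group on C3, and the 1,3-dioxolan-2-yl member has a 1,3-dioxolan-2-yl group there, a five-membered ring with two oxygens, bonded to C3 through the ring carbon between them. Left-hand side, both members: one neutral molecule, a diazo ketone. C3 is bonded to the carbonyl carbon C2, C2 is bonded to C6, and C6 carries the two nitrogens, with a formal plus on N5 and a formal minus on N7. Right-hand side, both members: two molecules, a ketene and dinitrogen. New on the right is C3-C6. Gone are C3-C2 and C6-N5, so the two nitrogens stand as a separate molecule. C2-C6 is drawn single on the left and double on the right; N5-N7 is drawn double on the left and triple on the right. The changed group is bonded to C3 on both sides, so it sits directly on an atom whose bonds change: the neighbour of C3 is C2 on the left and C6 on the right.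

Reactants and products keep their gas-phase structures, and the solvent model is applied to these in a single-point calculation; the reaction energies compared are electronic ones, from the single level B3LYP-D3(BJ)/def2-SVP; either member's reaction energy is a difference between the separate, relaxed molecules of the two sides: right-hand side less left-hand side; two reaction energies within 1.0 kcal/mol of each other are too close to call; otherwise the more negative one is named as the lower.

The reaction energies in the gas phase are -21.3 kcal/mol (the tert-butyl member) and -23.1 kcal/mol (the 1,3-dioxolan-2-yl member); the two differ by 1.8 kcal/mol, with the 1,3-dioxolan-2-yl member the lower.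

Taken in a conductor-like polarizable continuum model of acetonitrile, the reaction energy is -18.6 kcal/mol in the tert-butyl member's case and -20.6 kcal/mol in the 1,3-dioxolan-2-yl member's: a difference of 2.0 kcal/mol, and the 1,3-dioxolan-2-yl member lies lower.

Run the 1,3-dioxolan-2-yl member's reaction forwards and the tert-butyl member's backwards, on paper: the energy of that exchange is the 1,3-dioxolan-2-yl member's reaction energy less the tert-butyl member's.

Putting the conductor-like model of acetonitrile in place of the gas phase shifts the tert-butyl member's reaction energy by +2.7 kcal/mol and the 1,3-dioxolan-2-yl member's by +2.5 kcal/mol; with its sign, the difference is -1.8 kcal/mol before and -2.0 kcal/mol after the change, 0.2 kcal/mol apart.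

Within the class (135 counted pairs from 108 reactions), signs aside, the median is 2.5 kcal/mol for a reaction energy's shift and 0.6 kcal/mol for a difference's change, and 1.0 kcal/mol bounds the change in eight pairs out of ten; ranking is possible in the gas phase for 63 pairs: in the conductor-like model of acetonitrile the ranking comes out the same in 50, opposite in none, too close to call in 13; the pairs counted for the class include this pair.

On a further pair from this class, estimate the difference in the conductor-like model of acetonitrile by the one in the gas phase; eight times out of ten the two lie within 1.0 kcal/mol; of the 63 ranked pairs the ranking survives in 50; for a single reaction energy the median shift is 2.5 kcal/mol: at least twice a difference's 0.6 kcal/mol; the counts compare one setting with the other and give no verdict on the continuum model.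

The rule, applied to this pair, misses by 0.2 kcal/mol, within the 1.0 kcal/mol allowed; and the 1,3-dioxolan-2-yl member keeps the lower reaction energy from the gas phase to the conductor-like model of acetonitrile.

How often such an estimate holds was counted on some computed cases of the class; for further cases it may hold less often.

On the same geometries the more reliable ωB97M-V/def2-TZVP gives gas-phase reaction energies of -32.8 kcal/mol for the tert-butyl member and -35.0 kcal/mol for the 1,3-dioxolan-2-yl member.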